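Student: How does the silyl group get from carbon to oxygen in this ketone, and how high is the climb?

Tutor: Let us begin with the groups around the reacting atoms in `C[C@H:5]([C:9](CC#N)=[O:6])[Si:8](C)(C)C>>C/[CH:5]=[C:9](/CC#N)[O:6][Si:8](C)(C)C`. On the left, C5 carries a methyl group, a hydrogen and Si8, and Si8 carries three methyl groups of its own. Right next to C5 stands C9, the carbonyl carbon, which is double-bonded to O6 and bears a cyanomethyl group. On the right, Si8 sits on O6, and C5 and C9 are joined by a double bond. The step drawn here, read from left to right, is a 1,3-shift of a silyl group from carbon to oxygen. Si8-O6 forms and Si8-C5 breaks, while C5-C9 rises to a double bond and C9-O6 drops to a single bond.

Here is what one would expect from these structures alone. The forecaster pictured silicon passing through a cyclic arrangement, bonded more or less to C5 and O6 at once. The forecaster reasoned that silicon would accommodate such hypercoordination readily. It reasoned that the shift should therefore run in a single smooth motion through one transition state, with no ionized intermediate. The forecaster argued that several bonds would have to reorganise at once, and it expected that reorganisation and the geometric distortion to set the height of the barrier. Silicon should bind oxygen before it fully releases carbon, so the forecaster expected Si8-O6 to run ahead of Si8-C5. The forecaster judged that this reorganisation would keep the transition state central.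

Now to the calculation. Barriers are counted from the minimum at the reactant end of the path; unless something else is named they are given in electronic energy, in the gas phase, at B3LYP-D3(BJ)/def2-SVP. Bond orders are Wiberg bond orders in the IAO basis. Keep your eye on Si8 and its neighbours C5 and O6: at 25% of the stretch of the path in which the bonds change the electronic energy at B3LYP-D3(BJ)/def2-SVP in the gas phase is 30.9 kcal/mol above the minimum at the reactant end of the path, with Si8-O6 at 2.28 Å (bond order 0.14), Si8-C5 at 2.14 Å (0.57).

Where does the transition state lie? The transition state lies at 46% of the stretch of the path in which the bonds change. The blind forecast that the transition state would be central holds: judged by how far the bond changes have come at the transition state, 50% on average (under 40% early, over 60% late), the transition state is central; the per cent of the stretch says where it lies on the way, which is another measure.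

How high is the saddle point? The calculation gives a barrier in electronic energy above the minimum at the reactant end of the path at ωB97M-V/def2-TZVP//B3LYP-D3(BJ)/def2-SVP in the gas phase that comes to 35.1 kcal/mol. The path itself has a barrier in electronic energy above the minimum at the reactant end of the path at B3LYP-D3(BJ)/def2-SVP in the gas phase that comes to 39.2 kcal/mol. The blind forecast of 28.0 kcal/mol for the barrier in electronic energy above the minimum at the reactant end of the path at B3LYP-D3(BJ)/def2-SVP in the gas phase came out 11.2 kcal/mol too low.

And do Si8-O6 and Si8-C5 change together or one after the other? The blind forecast that Si8-O6 would change before Si8-C5 along the path stays open: the calculation does not settle it. On the shape of the path, the forecast that the path would run in one stage holds: the path has a single stage.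

Beyond the saddle point, look again at Si8: at 99% of the stretch of the path in which the bonds change the electronic energy at B3LYP-D3(BJ)/def2-SVP in the gas phase is 11.7 kcal/mol above the minimum at the reactant end of the path, with Si8-O6 at 1.75 Å (bond order 0.68), Si8-C5 at 2.92 Å (0.01). At 99% of that stretch the path is not yet at its end: the energy there lies 21.1 kcal/mol above the minimum at the product end of the path. The step has a reaction energy in electronic energy between the minima at the two ends of the path at B3LYP-D3(BJ)/def2-SVP in the gas phase that comes to -9.4 kcal/mol.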